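In `C[C@@H:8](c1ncco1)[OH:7].CC(C)[CH:6]=[O:1]>>C[C:8](c1ncco1)=[O:7].CC(C)[CH2:6][OH:1]`, the carbon C8 of the alcohol carries a methyl group, a five-membered ring, the hydroxyl oxygen O7 and the hydrogen H8, while the carbonyl carbon C6 of the aldehyde carries an isopropyl group and one hydrogen besides its double bond to O1. The step drawn here, read from left to right, is an uncatalysed transfer of two hydrogens from an alcohol to a carbonyl group. The ring on C8 is an oxazole, joined through the carbon that stands between its nitrogen and its oxygen. C8 has four different substituents and is a stereocentre in the alcohol as drawn, whereas the aldehyde has no stereocentre. Both molecules are neutral, and no third molecule is drawn. The heavy atoms whose bonds change are C8, O7, C6 and O1; the oxazole ring, the methyl group and the isopropyl group are drawn alike on both sides of the arrow. Two hydrogens change partners. H8 passes from carbon to carbon: H8-C8 breaks and H8-C6 forms. H7 passes from oxygen to oxygen: O7-H7 breaks and H7-O1 forms. Two bonds therefore break and two form, and no bond between heavy atoms is made or lost. C8-O7 rises to a double bond, and C6-O1 drops to a single bond. The products are the ketone `C[C:8](=[O:7])c1ncco1`, in which C8 is no longer a stereocentre and bears the new carbonyl group next to the ring, and the primary alcohol `CC(C)[CH2:6][OH:1]`, whose C6 now bears two hydrogens and whose O1 bears a hydrogen. The geometries come from B3LYP-D3(BJ)/def2-SVP; the barriers, electronic energies in the gas phase, count from the separated molecules. This step's barrier is 18.5 kcal/mol at B3LYP-D3(BJ)/def2-SVP and 23.3 kcal/mol at B3LYP-D3(BJ)/def2-TZVP: it moves by +4.8 kcal/mol. In its class, 75 steps computed alike, the same change comes to +5.4 kcal/mol in the median and to between +4.5 kcal/mol and +6.1 kcal/mol in eight of ten: this step lies inside that span. For a next step of this class computed alike: add the class's median to the barrier at B3LYP-D3(BJ)/def2-SVP and allow for 0.9 kcal/mol: in eight of ten or more of these steps the sum lay that near the barrier at B3LYP-D3(BJ)/def2-TZVP. For this step the sum is 23.9 kcal/mol and the barrier at B3LYP-D3(BJ)/def2-TZVP 23.3 kcal/mol: 0.6 kcal/mol apart, within the allowance; without the median added the miss is 4.8 kcal/mol; this step is itself among the 75 steps counted.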